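How does this sulfine add to this alkene, bond by bond, and how high is the barrier?

Let us read the drawing together: `CC(=O)[C:4](C(C)=O)=[S+:8][O-:7].CS[CH:6]=[CH2:9]>>CS[C@H:6]1[O:7][S:8][C:4](C(C)=O)(C(C)=O)[CH2:9]1`. C4 carries two acetyl groups and is joined to S8 by a double bond. S8 bears a positive formal charge, and O7, attached to S8, bears a negative one. On the other partner, C6 carries the methylthio group, and C9 is the methylene end of the double bond between them. The new bonds are C4-C9 and O7-C6. C4-S8 drops to a single bond, and C9-C6 drops to a single bond. The product is a ring of five atoms with no formal charges. Going round it from C4, the atoms are C9, C6, O7 and S8, and S8 is joined back to C4. The two acetyl groups stay on C4, and the methylthio group stays on C6.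

The step drawn here, read from left to right, is a 1,3-dipolar cycloaddition of a sulfine (a thiocarbonyl oxide) to an alkene.

For the numbers that come now, the level is B3LYP-D3(BJ)/def2-SVP in the gas phase, the energies are given in electronic energy and a barrier is counted from the complex of the two partners, unless something else is named. Alongside that, bond orders are Wiberg bond orders in the IAO basis. The transition state here is exo, with methylthio as the reference group, and its reacting atoms form a ring of five atoms.

Now look at the atoms C4 and C9, and at O7 and C6: at 3% of the stretch of the path in which the bonds change, the electronic energy at B3LYP-D3(BJ)/def2-SVP in the gas phase is 9.3 kcal/mol above the complex of the two partners, with C4-C9 at 2.64 Å (bond order 0.08), O7-C6 at 2.78 Å (0.05).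

Where does the transition state lie? The transition state is reached at 39% of the stretch of the path in which the bonds change. Is that early or late? Early or late is judged here by the bond orders: on average the two forming bonds have come 34% of their way at the transition state (early under 40%, late over 60%), which makes it early; the place on the way, in per cent of the stretch, is a second measure. How high does it stand? The calculation gives a barrier of 15.3 kcal/mol at B3LYP-D3(BJ)/def2-SVP in the gas phase, in electronic energy, above the complex of the two partners. Beside it stands a barrier of 21.4 kcal/mol at ωB97M-V/def2-TZVP//B3LYP-D3(BJ)/def2-SVP in the gas phase, in electronic energy, above the complex of the two partners.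

Do the two new bonds change together, or one after the other? Along the path O7-C6 lags behind C4-C9. Where on the stretch does each new bond reach the midpoint of its change? C4-C9 has made half of its change by 41% of the stretch of the path in which the bonds change, and O7-C6 has made half of its change by 66% of that stretch. The path runs in one stage.

Now return to the same two pairs of atoms, C4 and C9, and O7 and C6: at 75% of the stretch of the path in which the bonds change, the electronic energy at B3LYP-D3(BJ)/def2-SVP in the gas phase is 1.6 kcal/mol below the complex of the two partners, with C4-C9 at 1.59 Å (bond order 0.92), O7-C6 at 1.99 Å (0.59). The path goes on beyond the point at 75% of that stretch: the energy there is still 30.5 kcal/mol above the minimum at the product end of the path. The calculation finds a -32.1 kcal/mol reaction energy at B3LYP-D3(BJ)/def2-SVP in the gas phase, in electronic energy, between the minima at the two ends of the path.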